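The bonds to be made and broken, named by their atom labels, stand in the reaction `O=[C:3]=[C:2](c1ccco1)/[CH:5]=[CH:6]\[CH:7]=[CH2:8]>>O=[C:3]1[CH2:8][CH:7]=[CH:6][CH:5]=[C:2]1c1ccco1`. As drawn, from left to right, this step is a six-electron ring closure of a dienylketene to a cyclohexa-2,4-dienone. The reactant is an open chain of six carbons, running C3, C2, C5, C6, C7, C8, with an oxygen on C3. C3 is the central carbon of the ketene, double-bonded to that oxygen and to C2. C2, the other ketene carbon, bears a furan ring, attached through the ring carbon next to the furan oxygen, and continues the chain at C5. C5, C6 and C7 carry one hydrogen each, and C8 is a terminal methylene group with two. Beyond the ketene, the chain holds two carbon-carbon double bonds, C5-C6 and C7-C8, joined through the single bond C6-C7. Across C5-C6 the drawn structure places C2 and C7 cis. The one new bond is C3-C8, which forms between the central ketene carbon and the methylene end of the chain. No bond breaks outright; the remaining five changes are changes of order along the chain. C3-C2 drops to a single bond, as do C5-C6 and C7-C8, while C2-C5 and C6-C7 each rise to a double bond. No hydrogen changes its carbon, and the furan ring with its bond to C2 stands unchanged in both drawn structures. The product holds a new six-membered carbocycle, with two ring carbon-carbon double bonds, C2-C5 and C6-C7. C3 is now a ketone carbon bound to C2 and C8, C8 is a ring methylene group, and C2 is an alkene carbon of the ring that still bears the furan. Both barriers count from the reactant at its lowest located minimum, at B3LYP-D3(BJ)/def2-SVP, with geometries and harmonic frequencies of that level, as an ideal gas at 298.15 K and 1 atm; in this class one molecule passes through the saddle point. A Gibbs free energy of activation adds to the electronic barrier the changes in zero-point energy, thermal enthalpy and, times minus the temperature, entropy. 9.7 kcal/mol in electronic energy, 11.0 kcal/mol in free energy: a correction of +1.3 kcal/mol. One molecule keeps its translation and nearly all its rotation: the entropy term alone comes to +2.3 kcal/mol. 66 reactions of the class are counted: their median correction is +1.3 kcal/mol, and four of five run from +0.7 kcal/mol to +2.1 kcal/mol; here it lies inside that range. Adding 1.3 kcal/mol to the electronic barrier of each of these reactions gave the one in free energy to within 0.8 kcal/mol in at least four cases in five: the margin to keep. Here: 11.0 kcal/mol by the sum, 11.0 kcal/mol by the calculation: 0.0 kcal/mol apart, inside the margin.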